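What has to be made and broken in `C[C:2]#[N+:5][N-:3]c1ccccc1.CS[C:1]#[C:4]C>>CS[c:1]1[n:3](-c2ccccc2)[n:5][c:2](C)[c:4]1C`, starting with the bonds at C2, C4, N3 and C1?

As drawn, from left to right, this step is a 1,3-dipolar cycloaddition of a nitrile imine to an alkyne.

Two bonds form. C2-C4 joins the two carbons that carry methyl groups. N3-C1 joins the nitrogen that carries the phenyl group to the carbon that carries the methylthio group. No bond is drawn as breaking, but the drawing does hold two triple bonds on the left side, C2-N5 and C4-C1, and each of them stands on the right side as a bond of the new ring.

Now take the molecules one at a time. In `C[C:2]#[N+:5][N-:3]c1ccccc1` a chain of three atoms runs from C2 through N5 to N3. N5, in the middle, bears the formal positive charge, and N3, at the end of the chain, bears the formal negative charge. C2, at the other end, has the triple bond to N5 and its methyl group. In `C[C:4]#[C:1]SC` the reacting carbons are the two ends of the triple bond, and the sulfur of the methylthio group is attached directly to C1.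

The product `CS[c:1]1[c:4](C)[c:2](C)[n:5][n:3]1-c1ccccc1` is a pyrazole, a five-membered ring of three carbons and two nitrogens. Neither of its ring nitrogens bears a formal charge. Its ring runs C1, N3, N5, C2, C4 and back to C1, which places C4 between C1 and C2.

Each barrier stands above the separated molecules; the barriers told here are electronic energies, all at B3LYP-D3(BJ)/def2-SVP; every structure stays as optimised in the gas phase; a solvent model changes the energy alone.

The barrier of this step is 4.3 kcal/mol in the gas phase, 5.5 kcal/mol in a conductor-like polarizable continuum model of acetonitrile; the shift with the change of medium is +1.2 kcal/mol.

With 341 steps of this class counted, a median shift of +2.1 kcal/mol is found, and a span of +1.3 kcal/mol to +3.1 kcal/mol for eight of ten; this step is one of the counted; it lies below that span.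

With a further step of the class in view, add 2.1 kcal/mol to the value in the gas phase, and the result estimates that step's barrier in the conductor-like model of acetonitrile, in most cases within 1.0 kcal/mol (so far does the span reach from its median); that margin is on the change of medium alone.

This step's barrier by the rule is 4.3 kcal/mol plus 2.1 kcal/mol, which is 6.4 kcal/mol; the barrier computed in the conductor-like model of acetonitrile is 5.5 kcal/mol; the gap, 0.9 kcal/mol, lies inside the margin; with nothing added the gap would be 1.2 kcal/mol; the margin goes by the span's longer side, so a step past the end that lies nearer the median may still be inside it.

How often such an estimate holds was counted on some computed cases of the class; for further cases it may hold less often.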